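`CC(=O)[CH:2]=[N+:4]=[N-:8].FC(F)[C:9]#[CH:5]>>CC(=O)[C@H:2]1[N:4]=[N:8][C:9](C(F)F)=[CH:5]1`

`CC(=O)[CH:2]=[N+:4]=[N-:8].c1coc([C:9]#[CH:5])n1>>CC(=O)[C@@H:2]1[N:4]=[N:8][C:9](c2ncco2)=[CH:5]1`

The pair shown is made of two reactions of a single class: from left to right as drawn, a 1,3-dipolar cycloaddition of a diazo compound to an alkyne each time.

The single change between the two reactions is the group on C9: a difluoromethyl group in the difluoromethyl member, an oxazol-2-yl group in the oxazol-2-yl member, joined to C9 through the ring carbon that lies between the ring oxygen and the ring nitrogen. On the left-hand side of each reaction stand two separate molecules. One is the same in both members: a diazo compound in which C2 carries an acetyl group and a hydrogen, with C2 double-bonded to N4 and N4 double-bonded to N8, N4 formally positive and N8 formally negative. The other is a terminal alkyne, with C5 bearing a hydrogen and triple-bonded to C9. On the right-hand side of each stands one molecule, a five-membered ring of C2, N4, N8, C9 and C5, with no formal charges. Two bonds are new there, C2-C5 and N8-C9. C2-N4 drops to a single bond and C5-C9 drops to a double bond. No pair of atoms bonded on the left-hand side is unbonded on the right-hand side. The changed group sits directly on C9 on both sides: on the left an atom of the triple bond, on the right a ring atom bonded to N8.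

Lower means further towards the negative; at 1.0 kcal/mol or less apart, two reaction energies are too close to call; the level B3LYP-D3(BJ)/def2-SVP and the gas phase are common to the four reaction energies; neither kind of energy has structures of its own: structures and harmonic frequencies are those of B3LYP-D3(BJ)/def2-SVP; both reaction energies are defined alike: the difference between the separate, relaxed molecules of the two sides, with the left-hand side subtracted; the conditions behind a free energy are an ideal gas at 1 atm for each molecule, and 298.15 K; two molecules end as one in both reactions: translation and rotation are given up for vibration, a loss of entropy that the free energy counts and the electronic energy does not.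

The reaction energies in electronic energy are -49.7 kcal/mol (the difluoromethyl member) and -48.4 kcal/mol (the oxazol-2-yl member): the difluoromethyl member is lower in reaction energy by 1.3 kcal/mol.

The difluoromethyl member has a reaction energy of -32.8 kcal/mol in free energy, the oxazol-2-yl member one of -31.4 kcal/mol: a difference of 1.4 kcal/mol, and the difluoromethyl member lies lower.

The oxazol-2-yl member's reaction energy less the difluoromethyl member's equals the energy of an exchange on paper, in which the oxazol-2-yl member's reaction runs forwards and the difluoromethyl member's backwards.

The step from electronic energy to free energy changes the reaction energy of the difluoromethyl member by +16.9 kcal/mol and that of the oxazol-2-yl member by +17.0 kcal/mol; the difference between the two changes by 0.1 kcal/mol, from +1.3 kcal/mol to +1.4 kcal/mol.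

From 315 reactions of this class 329 pairs were formed and counted: signs aside, the median is 17.5 kcal/mol for a reaction energy's shift and 0.5 kcal/mol for a difference's change, and 1.3 kcal/mol bounds the change in eight pairs out of ten; 261 pairs can be ranked in electronic energy, and in free energy the ranking is unchanged in 231, reversed in none and lost, as too close, in 30; that count includes this pair.

For a pair of the class that was not counted, take the difference in free energy to be its value in electronic energy: within 1.3 kcal/mol of that value eight times out of ten; of the 261 ranked pairs the ranking survives in 231; the 0.5 kcal/mol of a difference compares with 17.5 kcal/mol for a reaction energy on its own: at least double; whether the harmonic treatment is right in itself, these counts do not say.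

In this pair the difference changes by 0.1 kcal/mol, within the rule's 1.3 kcal/mol; the ranking is the same both times: the difluoromethyl member lies lower in electronic energy and in free energy.

How often such an estimate holds was counted on some computed cases of the class; for further cases it may hold less often.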